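Question: for the rearrangement `C[C:7](C[C@@H:6](N)[CH:4]=O)=[O:3]>>C[C:7]1([O:3][CH:4]=O)C[CH:6]1N`, what do the structures suggest about the barrier and the transition state, and what does the calculation give?

The forecaster's first thought was that the formyl group would migrate from carbon to oxygen across the ketone. It pictured the freed ring carbon closing onto the ketone carbon in the same event. The drawn structures set the frame. In the reactant `C[C:7](=[O:3])C[C@@H:6](N)[CH:4]=O` the formyl carbon C4 is bonded to C6, which also bears the amino group, and a methylene group links C6 to the ketone carbon C7. In the product `C[C:7]1([O:3][CH:4]=O)C[CH:6]1N` C4 sits on O3 as a formate ester, and C6, C7 and the methylene carbon make up a three-membered ring. The bond C6-C4 breaks, C4-O3 forms, C6-C7 forms, and C7-O3 drops to a single bond.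

The forecaster reasoned that the geometry for all this would be poor. It argued that C6 would have to reach C7 through a small ring while C4 reaches for O3, so that the orbital overlaps should be compromised. The forecaster thought that the substituents would offer no help. The amino group was thought to be of use only if C6 became short of electrons, and the forecaster pictured C6 as the attacking atom. The methyl group on C7 was expected to discourage attack at that carbon. The forecaster assumed that the formyl group would have no special ability to migrate and that no stabilised intermediate would be available. It concluded that the whole reorganisation should happen in one event with a demanding climb.

On the geometry, the forecaster expected C4-O3 to be partly made, at a distance above that of a normal bond. It expected C6-C7 to be longer still, since ring closure should trail the transfer of the formyl group. On the position of the saddle point, the forecaster reasoned that the cost of the small ring would be offset by the gain of the ester, so that the transition state should lie in the middle of the path.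

Now the calculation. The reacting atoms C6, C7, O3 and C4 form a ring of four atoms at the saddle point, which carries a single imaginary frequency of 677i cm-1. The ring-closing contact comes with C6-C7 measuring 2.11 Å at the transition state. On that distance, the forecast of 2.05 Å for C6-C7 is 0.06 Å shorter than the calculated value and counts as a hit. The bond from the formyl carbon to the ketone oxygen appears with C4-O3 measuring 1.55 Å. The forecast of 1.85 Å for C4-O3 is 0.30 Å longer than the calculated value. The departing bond is found with C6-C4 measuring 2.14 Å, against C6-C4 measuring 1.53 Å at the reactant end of the path.

How far have the bonds come? A word on terms: by bond order is meant the Wiberg bond order in the IAO basis, by charge the IAO charge, at B3LYP-D3(BJ)/def2-SVP. For the ring closure, C6-C7 has made 32% of its change in bond order at the transition state. For the transfer to oxygen, C4-O3 has made 62% of its change in bond order, and for the cleavage, C6-C4 has made 60% of its change in bond order. Across these bonds, the three forming and breaking bonds have made 51% of their change in bond order on average. As to where the saddle point lies, the blind forecast that the transition state would be central holds: the saddle point is central.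

What remains is the height of the climb. The convention for the energies: what follows is electronic energy at M06-2X/def2-TZVP on geometries from B3LYP-D3(BJ)/def2-SVP in the gas phase wherever nothing else is named, with each barrier counted from the minimum at the reactant end of the path. The two end points are separated by a reaction energy of 7.2 kcal/mol in electronic energy between the minima at the two ends of the path at M06-2X/def2-TZVP//B3LYP-D3(BJ)/def2-SVP in the gas phase. The optimised saddle point stands for a 71.6 kcal/mol barrier in electronic energy above the minimum at the reactant end of the path at M06-2X/def2-TZVP//B3LYP-D3(BJ)/def2-SVP in the gas phase. Set against this value, the blind forecast of 58.0 kcal/mol for the barrier in electronic energy above the minimum at the reactant end of the path at M06-2X/def2-TZVP//B3LYP-D3(BJ)/def2-SVP in the gas phase lies 13.6 kcal/mol under the calculated value.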